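The ring to watch is the ring of five reacting atoms at the saddle point, three nitrogens and two carbons, in this reaction: `COC(=O)[N-:8]/[N+:5](C)=[N:3]/C.C1CC1[C:4]#[CH:6]>>COC(=O)[N:8]1[N:5](C)[N:3](C)[C:4](C2CC2)=[CH:6]1`. The step drawn here, read from left to right, is a 1,3-dipolar cycloaddition of an azimine to an alkyne.

Take the azimine `C/[N:3]=[N+:5](\C)[N-:8]C(=O)OC` and read along its chain of three nitrogens. N8 stands at one end. It carries the formal negative charge and a methoxycarbonyl group, which puts a carbonyl carbon right next to this reacting atom. N5 is the middle nitrogen. It carries the formal positive charge and a methyl group, and it is joined to N8 by a single bond and to N3 by a double bond. N3 stands at the other end of the chain and carries a methyl group of its own.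

The alkyne `[CH:6]#[C:4]C1CC1` brings the two remaining reacting atoms. C4 and C6 are joined by the triple bond. C4 carries the cyclopropyl group, a three-membered ring of carbons. C6 is the end of the alkyne and carries a hydrogen.

Now compare the two sides of the arrow. Two new bonds form, and each joins an end of the nitrogen chain to a carbon of the alkyne. N3-C4 forms between the nitrogen with the methyl group and the carbon with the cyclopropyl group. N8-C6 forms between the nitrogen with the methoxycarbonyl group and the carbon with the hydrogen. N3-N5 drops to a single bond. C4-C6 goes from a triple bond to a double bond. Nothing is drawn as breaking: every atom of both molecules ends up in the one product, and the formal charges on N5 and N8 are gone.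

The product `COC(=O)[N:8]1[CH:6]=[C:4](C2CC2)[N:3](C)[N:5]1C` is a neutral five-membered ring of three nitrogens and two carbons, linked around as N8, N5, N3, C4, C6 and back to N8. The groups stay where they stood: methoxycarbonyl on N8, methyl on N5, methyl on N3, cyclopropyl on C4, hydrogen on C6. Each of the three ring nitrogens carries a group, and C4-C6 is the double bond of the ring.

At B3LYP-D3(BJ)/def2-SVP in the gas phase: electronic energies, counted from the complex of the two partners; a bond's progress is the share made of its change in Wiberg bond order between the path's two ends. 17.8 kcal/mol is the barrier, -47.1 kcal/mol the reaction energy. The saddle point in numbers: N3-C4 2.20 Å (bond order 0.31) and N8-C6 2.13 Å (bond order 0.32). 30%: so far, on the mean, the two forming bonds have come at the saddle point; over 158 steps of the class, computed alike, the median is 30%, and the middle eight tenths run from 28% to 32%: this step lies inside that span. Up to a reaction energy of -51.5 kcal/mol, their median, these steps make up the more downhill half, with saddle points at a median of 29%; the other half at 30%: within a point of each other: in this class the two halves do not part; this step is of the less downhill half. Three classes computed alike, in the order of their median reaction energies, each with that median and with the median of how far the bonds have come at its saddle points: this step's class, 158 steps: -51.5 kcal/mol, 30%; a hetero-Diels-Alder reaction of a heterodiene with an alkene, 165 steps: -29.0 kcal/mol, 35%; a Diels-Alder reaction of an azine with an alkene, 210 steps: -7.0 kcal/mol, 42%. Within 2 points of the median of this step's class: there lie eight of ten or more of its steps, and so much a next step of the class has to allow for. At the more reliable ωB97M-V/def2-TZVP the median reaction energy for the Diels-Alder reaction of an azine with an alkene would be about -13 kcal/mol in place of -7.0 kcal/mol.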